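Let us draw `C[C@@]1(C2CC2)C[C@:2]2(C)[N:9]=[N:7][C@H:3]1[N:4]=[N:1]2` on the board and look at what sits on the reacting atoms. C2 carries a methyl group and a ring methylene. C3 carries a hydrogen and is joined to the ring carbon that bears a methyl group and a cyclopropyl group. Three two-atom bridges link C2 and C3: that methylene with its neighbouring carbon, the N7-N9 unit and the N1-N4 unit.

In this step C2-N1 and N4-C3 break. C2-N9 and C3-N7 each rise to a double bond, and N7-N9 drops to a single bond. What leaves is `N#N`, and what stays is the six-membered ring of `CC1=NN=C[C@](C)(C2CC2)C1`.

The forecaster reasoned that the triple bond of the leaving fragment should develop early as both carbon-nitrogen bonds break in concert. It reasoned that the remaining nitrogen bridge would accept electron density smoothly, and that this should make the step easy. The forecaster expected a strong release of energy from the new triple bond and from conjugation of the two new carbon-nitrogen double bonds.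

To put numbers on this we fix the convention: unless something else is named, an energy here is an electronic energy at ωB97M-V/def2-TZVP on geometries from B3LYP-D3(BJ)/def2-SVP in the gas phase, and a barrier is counted from the reactant at its lowest located minimum. For the saddle point the calculation gives a 13.3 kcal/mol barrier in electronic energy above the reactant at its lowest located minimum at ωB97M-V/def2-TZVP//B3LYP-D3(BJ)/def2-SVP in the gas phase. The blind forecast of 12.0 kcal/mol for the barrier in electronic energy above the reactant at its lowest located minimum at ωB97M-V/def2-TZVP//B3LYP-D3(BJ)/def2-SVP in the gas phase was 1.3 kcal/mol too low, which counts as a hit. Across the whole step we have a reaction energy of -36.7 kcal/mol in electronic energy between the separate, relaxed molecules of the two sides at ωB97M-V/def2-TZVP//B3LYP-D3(BJ)/def2-SVP in the gas phase. For the energy of the whole step, the blind forecast of -55.0 kcal/mol for the reaction energy in electronic energy between the separate, relaxed molecules of the two sides at ωB97M-V/def2-TZVP//B3LYP-D3(BJ)/def2-SVP in the gas phase was 18.3 kcal/mol too low.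

Now we walk through the kinds of energy for that one saddle point. The next entry on the board is an 11.4 kcal/mol barrier in electronic energy with zero-point energy above the reactant at its lowest located minimum at ωB97M-V/def2-TZVP//B3LYP-D3(BJ)/def2-SVP in the gas phase. The enthalpy of activation is the difference in enthalpy between the saddle point and the reactant, with vibrational and thermal energy counted and the entropy term left out. For that quantity the calculation has an 11.7 kcal/mol barrier in enthalpy above the reactant at its lowest located minimum at ωB97M-V/def2-TZVP//B3LYP-D3(BJ)/def2-SVP in the gas phase. Free energy comes next, with a 10.9 kcal/mol barrier in free energy (harmonic, 1 atm) above the reactant at its lowest located minimum at ωB97M-V/def2-TZVP//B3LYP-D3(BJ)/def2-SVP in the gas phase. Giving the low modes their own treatment brings an 11.1 kcal/mol barrier in free energy (low modes after Grimme, 1 atm) above the reactant at its lowest located minimum at ωB97M-V/def2-TZVP//B3LYP-D3(BJ)/def2-SVP in the gas phase. With the other standard state we write down a 10.9 kcal/mol barrier in free energy (harmonic, 1 M) above the reactant at its lowest located minimum at ωB97M-V/def2-TZVP//B3LYP-D3(BJ)/def2-SVP in the gas phase and an 11.1 kcal/mol barrier in free energy (low modes after Grimme, 1 M) above the reactant at its lowest located minimum at ωB97M-V/def2-TZVP//B3LYP-D3(BJ)/def2-SVP in the gas phase.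

Then we keep the structures and change the method: on the geometries optimised at B3LYP-D3(BJ)/def2-SVP, the saddle point's and those of the minima on both sides, the barrier in electronic energy above the reactant at its lowest located minimum in the gas phase comes to 10.1 kcal/mol at B3LYP-D3(BJ)/def2-SVP, 9.5 kcal/mol at B3LYP/6-31G(d), 13.8 kcal/mol at ωB97X-D/6-311+G(d,p), 14.6 kcal/mol at ωB97X-D/def2-SVP and 13.3 kcal/mol at ωB97M-V/def2-TZVP. Against the geometry's own level, in electronic energy in the gas phase, the change from B3LYP-D3(BJ)/def2-SVP to B3LYP/6-31G(d)//B3LYP-D3(BJ)/def2-SVP moves the barrier, counted from the reactant at its lowest located minimum, by 0.6 kcal/mol, which counts as about the same. On the same footing, in electronic energy in the gas phase, the change from B3LYP-D3(BJ)/def2-SVP to ωB97X-D/6-311+G(d,p)//B3LYP-D3(BJ)/def2-SVP raises the barrier, counted from the reactant at its lowest located minimum, by 3.7 kcal/mol. The remaining comparison is this one: in electronic energy in the gas phase, the change from B3LYP-D3(BJ)/def2-SVP to ωB97X-D/def2-SVP//B3LYP-D3(BJ)/def2-SVP raises the barrier, counted from the reactant at its lowest located minimum, by 4.5 kcal/mol.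

Solvent comes last on the board: going from the gas phase to a conductor-like polarizable continuum model of acetonitrile at B3LYP-D3(BJ)/def2-SVP, in electronic energy, moves the barrier, counted from the reactant at its lowest located minimum, by 0.7 kcal/mol, which counts as about the same, and going from the gas phase to the SMD (solvation model based on density) continuum model of acetonitrile at B3LYP-D3(BJ)/def2-SVP, in electronic energy, raises the barrier, counted from the reactant at its lowest located minimum, by 1.1 kcal/mol. Then, for the second solvent, going from the gas phase to a conductor-like polarizable continuum model of toluene at B3LYP-D3(BJ)/def2-SVP, in electronic energy, moves the barrier, counted from the reactant at its lowest located minimum, by 0.5 kcal/mol, which counts as about the same, and going from the gas phase to the SMD (solvation model based on density) continuum model of toluene at B3LYP-D3(BJ)/def2-SVP, in electronic energy, moves the barrier, counted from the reactant at its lowest located minimum, by 0.5 kcal/mol, which counts as about the same.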